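Look at the ring in `O=c1o[cH:5][cH:2][cH:4][cH:9]1`. C5 sits next to the ring oxygen, C9 sits next to the carbonyl carbon, and C2 and C4 between them carry only hydrogen. Now take the partner, `C[C:7](CO)=[CH2:1]`. C7 carries a methyl group and a hydroxymethyl group, while C1 is a methylene end. Here is the whole step: `O=c1o[cH:5][cH:2][cH:4][cH:9]1.C[C:7](CO)=[CH2:1]>>C[C@:7]1(CO)[C@H:5]2OC(=O)[C@H:9]([CH:4]=[CH:2]2)[CH2:1]1`. The step drawn here, read from left to right, is a Diels-Alder reaction of a 2-pyrone with an alkene.

What changes? C9-C1 forms and C5-C7 forms, which makes two new bonds. Each joins a ring carbon to an alkene carbon: C5 meets the carbon with the two substituents, and C9 meets the methylene end. C1-C7 drops to a single bond, C9-C4 and C2-C5 each drop to a single bond, and C4-C2 rises to a double bond. In the product, C5, C2, C4, C9, C1 and C7 make up a ring of six carbons, and the ester group spans C5 and C9.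

What is still open? How high does the path climb between these two ends? What happens to that number when only the level of the calculation changes? And where does the step land?

One saddle point can carry several correct numbers, each of them called the barrier, so you need to know which one you are hearing. Here the level is ωB97M-V/def2-TZVP//B3LYP-D3(BJ)/def2-SVP in the gas phase, energies are told in electronic energy and a barrier is measured from the separated molecules, save where something else is named. For this saddle point, the calculation arrives at a 20.6 kcal/mol barrier above the separated molecules, in electronic energy at ωB97M-V/def2-TZVP//B3LYP-D3(BJ)/def2-SVP in the gas phase.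

Now keep the structures fixed and swap the level. How does the number move? The barrier in electronic energy above the separated molecules in the gas phase, always with the saddle point and the minima on both sides as optimised at B3LYP-D3(BJ)/def2-SVP, comes to 14.9 kcal/mol at B3LYP-D3(BJ)/def2-SVP, 26.8 kcal/mol at B3LYP/6-31G(d), 14.9 kcal/mol at B3LYP-D3(BJ)/6-31G(d), 12.5 kcal/mol at PBE0-D3(BJ)/def2-SVP and 20.6 kcal/mol at ωB97M-V/def2-TZVP.

Next, set each of the other levels beside the one that supplied the geometries. In electronic energy in the gas phase, the change from B3LYP-D3(BJ)/def2-SVP to B3LYP/6-31G(d)//B3LYP-D3(BJ)/def2-SVP raises the barrier, counted from the separated molecules, by 11.9 kcal/mol. Next, in electronic energy in the gas phase, the change from B3LYP-D3(BJ)/def2-SVP to B3LYP-D3(BJ)/6-31G(d)//B3LYP-D3(BJ)/def2-SVP moves the barrier, counted from the separated molecules, by 0.0 kcal/mol: the two values count as about the same. And for the last comparison, in electronic energy in the gas phase, the change from B3LYP-D3(BJ)/def2-SVP to PBE0-D3(BJ)/def2-SVP//B3LYP-D3(BJ)/def2-SVP lowers the barrier, counted from the separated molecules, by 2.4 kcal/mol.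

Where does the step lead? The step has a reaction energy of -15.7 kcal/mol between the minima at the two ends of the path, in electronic energy at B3LYP-D3(BJ)/def2-SVP in the gas phase. The path closes with a reaction energy of -22.5 kcal/mol between the minima at the two ends of the path, in electronic energy at ωB97M-V/def2-TZVP//B3LYP-D3(BJ)/def2-SVP in the gas phase.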